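`C[CH:5]1[O:3]N[C:1](=O)[CH2:6]1`

Four atoms carry every change of this step: C1, O3, C5 and C6, and at the saddle point they form a ring of four atoms. The starting molecule is `C[CH:5]1[O:3]N[C:1](=O)[CH2:6]1`, a ring of five atoms as drawn, in which O3 is bonded to C5 and to the nitrogen, and the carbonyl carbon C1 is bonded to C6 and to that same nitrogen.

What has to happen to reach `[CH2:6]=[CH:5]C` and `O=[C:1]1N[O:3]1`? C6-C1 breaks and C5-O3 breaks, which frees the two carbon atoms from the rest. C5-C6 rises to a double bond, giving the alkene with its methyl group on C5. C1-O3 forms, so that C1, O3 and the nitrogen close a ring of three atoms that keeps the carbonyl oxygen on C1.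

How high is the climb to such a saddle point? A convention comes ahead of any energy: energies are given in electronic energy at B3LYP-D3(BJ)/def2-SVP in the gas phase, unless something else is named, and a barrier is counted from the minimum at the reactant end of the path. The saddle point and the minima on both sides of it were optimised at B3LYP-D3(BJ)/def2-SVP. At the geometry's own level the calculation finds an 82.7 kcal/mol barrier in electronic energy above the minimum at the reactant end of the path at B3LYP-D3(BJ)/def2-SVP in the gas phase. Between the ends of the path it gives a reaction energy of 48.5 kcal/mol in electronic energy between the minima at the two ends of the path at B3LYP-D3(BJ)/def2-SVP in the gas phase.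

How does the number move when the dispersion term is left out of the level's name and all geometries stay as they are? A single point on each structure yields an 82.6 kcal/mol barrier in electronic energy above the minimum at the reactant end of the path at B3LYP/def2-SVP//B3LYP-D3(BJ)/def2-SVP in the gas phase. In electronic energy in the gas phase, the change from B3LYP-D3(BJ)/def2-SVP to B3LYP/def2-SVP//B3LYP-D3(BJ)/def2-SVP moves the barrier, counted from the minimum at the reactant end of the path, by 0.1 kcal/mol, which counts as about the same. For the two ends the same level returns a reaction energy of 46.9 kcal/mol in electronic energy between the minima at the two ends of the path at B3LYP/def2-SVP//B3LYP-D3(BJ)/def2-SVP in the gas phase.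

What does the third level give, again as single points on the same structures? The result is an 83.9 kcal/mol barrier in electronic energy above the minimum at the reactant end of the path at ωB97M-V/def2-TZVP//B3LYP-D3(BJ)/def2-SVP in the gas phase. The ends of the path are separated by a reaction energy of 46.5 kcal/mol in electronic energy between the minima at the two ends of the path at ωB97M-V/def2-TZVP//B3LYP-D3(BJ)/def2-SVP in the gas phase. Against the geometry's own level, in electronic energy in the gas phase, the change from B3LYP-D3(BJ)/def2-SVP to ωB97M-V/def2-TZVP//B3LYP-D3(BJ)/def2-SVP raises the barrier, counted from the minimum at the reactant end of the path, by 1.2 kcal/mol.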